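How far along its path does the saddle point of this step lie, and where does that place the step among its like?

The structures of `CC(=O)[N-:5][N+:9](C)=[CH2:7].O=[N+]([O-])[CH:2]=[CH2:8]>>CC(=O)[N:5]1[N:9](C)[CH2:7][C@H:2]([N+](=O)[O-])[CH2:8]1` show which groups sit at the reacting atoms. In `[CH2:7]=[N+:9](C)[N-:5]C(C)=O` the nitrogen N5 carries an acetyl group and a formal negative charge. Its neighbour N9 carries a methyl group and a formal positive charge, and a double bond joins N9 to C7. C7 is a methylene end with two hydrogens. The three atoms N5, N9 and C7 form a chain: the acetyl group stands on one end, the methylene group is the other end, and N9 with its methyl group stands in the middle.

In `[CH2:8]=[CH:2][N+](=O)[O-]` the carbon C2 carries the nitro group and one hydrogen. The nitrogen of that group bears a formal positive charge, and one of its oxygens bears a formal negative charge. C8 is the methylene end of the alkene, with two hydrogens, and it stands one bond away from the nitro-bearing carbon. A double bond joins C2 and C8.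

As drawn, from left to right, this step is a 1,3-dipolar cycloaddition of an azomethine imine to an alkene.

Two bonds form in this step. The new bond C7-C2 forms between the methylene end of the chain and the carbon that bears the nitro group. The new bond N5-C8 forms between the nitrogen that bears the acetyl group and the methylene end of the alkene. C7-N9 drops to a single bond. C2-C8 drops to a single bond. Each atom stays attached to the neighbours it has in the reactants, and the formal charges on N5 and N9 are gone in the product, while the nitro group keeps its own.

The product `CC(=O)[N:5]1[CH2:8][C@@H:2]([N+](=O)[O-])[CH2:7][N:9]1C` holds a five-membered ring. Going round it, the atoms run N5, N9, C7, C2, C8 and back to N5. N5 still carries the acetyl group and N9 the methyl group, and C7 and C8 are now ring methylene groups. C2 stands between them and carries the nitro group and its one hydrogen.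

The saddle point of this step has the exo shape. A path was followed from it down to both ends.

Counted from the complex of the two partners, the energies are electronic, at B3LYP-D3(BJ)/def2-SVP in the gas phase; how far a bond has come is measured by the share made of its change in Wiberg bond order from end to end of the path.

The step has a barrier of 2.8 kcal/mol and a reaction energy of -39.4 kcal/mol.

The saddle point in numbers: C7-C2 2.50 Å (bond order 0.20) and N5-C8 2.08 Å (bond order 0.38).

26%: so far, on the mean, the two forming bonds have come at the saddle point; over 120 steps of the class, computed alike, the median is 31%, and the middle eight tenths run from 27% to 34%: this step lies at the lower edge of that span, within a point of its end.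

Of these steps the half with a reaction energy of -37.5 kcal/mol or under has its saddle points at a median of 31%, the other half at 32%: within a point of each other: in this class the two halves do not part; this step is of the more downhill half.

The 87 classes computed alike, cut in three by their median reaction energies: in the most downhill third (-107.9 kcal/mol to -31.5 kcal/mol) the classes' saddle points lie at a median of 27%, in the middle third at 39%, in the third at the uphill end (-9.5 kcal/mol to +39.7 kcal/mol) at 51%; this step's class, at -37.5 kcal/mol, is of the first third; for related steps textbooks know this direction, the more downhill the earlier the saddle point, as the Hammond postulate.

Eight of ten or more of the steps of this step's class keep within 4 points of its median; allow for as much on a next step of the class.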